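We start with what the forecaster had on the board: the drawn structures and the bonds that change, and no number from any calculation. Let us put the step up where we can all look at it: `CC(=O)c1ccc([C:7](=[CH2:6])/[CH:2]=[CH:3]\[CH3:1])cc1>>CC(=O)c1ccc(/[C:7]([CH3:6])=[CH:2]/[CH:3]=[CH2:1])cc1`. As drawn, from left to right, this step is a [1,5]-sigmatropic hydrogen shift.

We walk the chain with a finger: C1, C3, C2, C7, C6. C1 is a methyl carbon at one end, and C6 is a methylene carbon at the other. The aryl ring on C7 carries an acetyl group para to the chain, and it stays on C7 on both sides of the arrow. Across the C3-C2 double bond, C1 stands cis to C7 in the drawing. H1-C1 breaks and H1-C6 forms. Meanwhile C1-C3 rises to a double bond, C3-C2 drops to a single bond, C2-C7 rises to a double bond, and C7-C6 drops to a single bond.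

Now we follow the forecaster through this drawing. The forecaster reasoned that the cis arrangement would let the cyclic transition state close without any twist about a double bond. It reasoned that the shift would be concerted and pericyclic with no charge buildup worth the name, so the polar acetyl group should matter little. The forecaster expected the aryl ring on C7 to delocalise a little electron density and to trim the barrier slightly below that of the bare parent diene. The forecaster judged the two sides of the arrow to be close in energy, with the product a shade more stable. It concluded that a step so close to thermoneutral should have a central transition state. That would place H1 roughly midway between C1 and C6. The forecaster expected the partial bond to the terminal methylene carbon C6 to be marginally the shorter of the two.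

Now we turn to the calculation, and we fix the convention for energies: unless something else is named, barriers are counted from the reactant at its lowest located minimum and given in electronic energy with zero-point energy, in the gas phase, at ωB97M-V/def2-TZVP//B3LYP-D3(BJ)/def2-SVP. The climb comes out as a 34.2 kcal/mol barrier at ωB97M-V/def2-TZVP//B3LYP-D3(BJ)/def2-SVP in the gas phase, in electronic energy with zero-point energy, above the reactant at its lowest located minimum. The blind forecast of 35.0 kcal/mol for the barrier in electronic energy with zero-point energy above the reactant at its lowest located minimum at ωB97M-V/def2-TZVP//B3LYP-D3(BJ)/def2-SVP in the gas phase turned out 0.8 kcal/mol too high, which counts as a hit. Next on the board we write a -2.0 kcal/mol reaction energy at ωB97M-V/def2-TZVP//B3LYP-D3(BJ)/def2-SVP in the gas phase, in electronic energy with zero-point energy, between the reactant and the product, each at its lowest located minimum.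

Let us look at the moving hydrogen itself, taking the arriving side to begin with. The optimised structure has H1-C6 at 1.43 Å at the transition state, and the finished bond stands at H1-C6 at 1.10 Å at the product end of the path. The blind forecast of 1.42 Å for H1-C6 at the transition state turned out 0.01 Å too short, which counts as a hit. On the departing side, the chain starts with H1-C1 at 1.10 Å at the reactant end of the path, and the calculation then gives H1-C1 at 1.43 Å at the transition state. The forecast of 1.44 Å for H1-C1 turned out 0.01 Å too long, which counts as a hit. H1-C6 at the transition state, 1.43 Å, and H1-C1, 1.43 Å, are about the same.

For the bonding, bond orders are Wiberg bond orders in the IAO basis and charges are IAO charges, at B3LYP-D3(BJ)/def2-SVP. We read along the carbon frame from the methyl end and find a C1-C3 bond order of 1.37 at the transition state beside a C3-C2 bond order of 1.49. At the other end of the frame stand a C2-C7 bond order of 1.37 and a C7-C6 bond order of 1.34. What about the two bonds to the moving hydrogen? Here we write down an H1-C6 bond order of 0.47 and an H1-C1 bond order of 0.46. How far has each of them come? H1-C6 has covered 49% of the way to its product bond order, and H1-C1 has covered 52% of the way to its product bond order. The two forming and breaking bonds have made 50% of their change in bond order on average. The blind forecast that the transition state would be central holds: the transition state is central.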